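Which bonds change in this step? Look at it: `[Au+:1]<-1(<-[C:2](#[C:4]1c1cccc(-c2ccc([nH]2)C(N)=O)c1[NH2:5])C)<-[P:3](C1CCCCC1)(C1CCCCC1)C1CCCCC1>>[Au:1](<-[P:3](C1CCCCC1)(C1CCCCC1)C1CCCCC1)[C:4]1=[C:2]([NH2+:5]c2c(cccc21)-c1ccc([nH]1)C(N)=O)C`. As the drawing has it, C2-N5 forms while Au1-C2 breaks. And what sits on the metal? The ligands on Au1 at the start include tricyclohexylphosphine, and beside it you see the alkyne, held side-on through C2 and C4. C2 carries a methyl group, while C4 is attached to a benzene ring that also bears the amino nitrogen N5 and a pyrrole with an amide group. At the end of the step, Au1 sits on C4, P3 is still attached to Au1, and N5 carries the positive sign. The step is the closure of a five-membered ring by a neighbouring heteroatom on a gold-bound alkyne. The complex is a singly charged cation, taken without a counterion. Both energies and geometries are those of the neural network potential OrbMol v2. The new ring takes in C2, C4, N5 and the two benzene carbons between them. Only this one step of the cycle was calculated. Now turn to the forecast.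

The forecaster had the structures, the type of step, the method and a remark on the start, and no number. The forecaster pictured Au1 holding the alkyne side-on and judged that the bulky, strongly donating phosphine left the metal less eager for electrons, yet would support the vinyl gold that forms. It reasoned that Au1 had to slip towards C4 to open C2 to N5, with the aryl group at C4 able to carry positive charge and the methyl on C2 adding a little hindrance while helping C2 bear charge. The forecaster judged N5, an aniline nitrogen, only a fair nucleophile, and it reasoned that the closure onto the far alkyne carbon was strained, with the alkyne bent inside the ring, which pointed to a real but limited barrier. It placed the saddle point early to central, with N5 still well short of its final bond to C2 and Au1 already far along its slip as Au1-C4 tightened. It judged that the new gold-carbon sigma bond and a nearly aromatic ring spoke for the product, but that the charge left on an acidic ammonium nitrogen, with no base to take a proton, held back the driving force. Contact between the ammonium nitrogen-hydrogen bonds and the neighbouring pyrrole and amide unit seemed a possible help, and it settled on a fairly downhill step.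

What did the calculation find? OrbMol v2 was fitted to ωB97M-V/def2-TZVPD; a small network trained at that level on like steps corrected the electronic energies. The electronic energies hold no zero-point energy. Barriers count from the starting form, as gas-phase electronic energy. The step then demands a climb of 18.8 kcal/mol to the saddle point. The path was followed from a single starting conformer. The end lies 3.1 kcal/mol below the start, which leaves a barrier that comes to 21.9 kcal/mol for the way back. And the forecast of the energies? The guess of 13.0 kcal/mol for the barrier proved 5.8 kcal/mol too low, and the forecast of -7.0 kcal/mol for the end minus the start came out 3.9 kcal/mol too low.

Now follow the atoms. C2-N5 runs from 2.29 Å at the saddle point to 1.51 Å in the second minimum. Au1-C2 goes from 2.31 Å through 2.73 Å in the transition state to 3.06 Å. Au1-C4 passes from 2.30 Å in the first minimum to 2.11 Å at the saddle point and to 2.07 Å in the second minimum, while C4-C2 goes from 1.22 Å through 1.26 Å at the transition state to 1.33 Å. The angle Au1-C4-C2 reads 105° at the transition state, against 75° in the first minimum and 127° in the second minimum, and at the saddle point the angle P3-Au1-C4 is 176°, in the second minimum 179°. How did the forecast place the saddle point? The guess for C2-N5 in the transition structure, 2.02 Å, was 0.27 Å too short, and the guess of 2.70 Å for Au1-C2 at the saddle point proved 0.03 Å too short.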